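Seeing `c1(c([C:9]#[CH:7])c(ncc1)C(N)=O)[C@H]1[C@H](O)[C@@H]([C@H](O1)CO)O.[N-:8]=[N+:3]=[N:2]C1CCCCC1>>[n:2]1(C2CCCCC2)[n:3][n:8][c:9]([cH:7]1)-c1c(ccnc1C(N)=O)[C@@H]1O[C@@H]([C@H]([C@H]1O)O)CO`, the forecaster thought of bending. In kind, the step is a cycloaddition of an azide to a terminal alkyne that gives the 1,4-triazole. Read the drawing with me. In the substrate, C9 carries the pyridine ring and C7 is the terminal alkyne carbon with its hydrogen. In the cyclohexyl azide, N2 carries the cyclohexyl ring, N3 is the middle nitrogen and N8 is the terminal nitrogen. You can see that two bonds form, C7-N2 and C9-N8. The forecaster was shown the structures, the bonds that change, the method and what was asked, and no number.

What would a reader of the structures make of that? The forecaster reasoned that the azide and the alkyne would both have to bend before much bonding would be repaid. The forecaster expected that cost to show in the barrier. What might help? The forecaster thought the electron-poor pyridine ring and the carboxamide would activate the alkyne slightly. What might push the other way? The forecaster pictured C9 between the carboxamide and the sugar ring, with the aryl ring perhaps twisted and its conjugation limited. The forecaster reasoned that contacts from the sugar hydroxyl groups or the amide to the azide would hold the reactant pair. Some of that contact should be lost at the transition state, and that loss should raise the barrier.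

And the forming bonds at the transition state? The forecaster reasoned that the open terminal carbon C7 could approach the more electron-rich substituted nitrogen N2 closely. It thought the flanked carbon C9 would stay at a greater distance, with the aryl ring supporting its developing charge. The forecaster expected C7-N2 to be the shorter forming bond and C9-N8 the longer one.

Now to the calculation. Both geometries and energies were computed with OrbMol v2, which is a neural network potential. The potential was trained to match ωB97M-V with def2-TZVPD. A small network trained on similar steps at the potential's target DFT level corrected both geometries and energies. Please note this convention too: counting starts at the complex of both partners, in gas-phase electronic energy. How high is the climb, then? The computation shows an activation barrier of 26.6 kcal/mol. The blind forecast of 23.0 kcal/mol for the barrier lay 3.6 kcal/mol too low. And the overall energy change? Here you have a -68.4 kcal/mol reaction energy between the minima at either end. The barrier counts from a single arrangement and conformer of the partners, and a lower one may exist.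

Turn to the bonds themselves. Bond orders (Wiberg) and charges come from GFN2-xTB. At the transition state you find C7-N2 with a bond order of 0.28 in the transition state, beside C9-N8 with a bond order of 0.23. Two further bonds belong in the same picture, with C7-C9 with a bond order of 2.51 and N3-N8 with a bond order of 2.11. In the product you read C7-N2 measuring 1.34 Å at the end of the path and C9-N8 measuring 1.36 Å at the path's product end. How long is each forming bond at the saddle point? The optimised structure has a C7-N2 distance of 2.11 Å in the transition structure. The guess of 2.10 Å for C7-N2 proved 0.01 Å too short. C9-N8 in the transition state, 2.18 Å, is longer than C7-N2, 2.11 Å. The blind forecast of 2.28 Å for C9-N8 in the transition state turned out 0.10 Å too long. The drawing leaves out a hydrogen bond from a hydroxyl hydrogen of the substrate to N2, present at the start. Not drawn is a hydrogen bond at the end, from a hydroxyl hydrogen to N8.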